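I start with what is drawn. The reactant is `[H]/N=[C:1](/[O:5][CH:9]=C)[O:7]N`. C1 is the hub: it carries an imine nitrogen and two oxygens, O5 and O7. O5 holds a vinyl group through C9. O7 holds an amino group. The products are `N=[C:1]=[O:5]` and `C=[CH:9][O:7]N`.

Now the bookkeeping. C9-O7 forms. C9-O5 breaks. C1-O7 breaks. C1-O5 rises to a double bond. The vinyl carbon moves from one oxygen to the other oxygen on the same carbon, and the molecule splits into two. The reacting atoms C1, O5, C9 and O7 make a ring of four at the transition state.

What would one expect from the structures alone? The forecaster reasoned that an oxygen bound to nitrogen should leave readily. It thought the imine nitrogen could push into C1 as O7 departs. So the forecaster expected C1-O7 to change ahead of C9-O5. It argued that a vinylic carbon would resist substitution and should release its old partner only once the new one is close. From that staggering the forecaster expected a path in two stages. It still pictured a single transition state, and that state should sit centrally along the path. For the height, the forecaster reasoned that attack at a trigonal carbon within a four-membered arrangement should cost energy, while the leaving oxygen and the cumulated product should ease it.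

Now I walk the path. I fix my conventions at the outset: the level is B3LYP-D3(BJ)/def2-SVP in the gas phase and the energies are given in electronic energy, unless something else is named; a barrier is counted from the minimum at the reactant end of the path. One more convention: by bond order is meant the Wiberg bond order in the IAO basis, by charge the IAO charge.

I look at the four-membered ring near the start of the bond changes, and at how close O7 stands to C9 there. 2% into the stretch of the path in which the bonds change, the electronic energy at B3LYP-D3(BJ)/def2-SVP in the gas phase stands at 16.6 kcal/mol above the minimum at the reactant end of the path; C9-O7 is 2.18 Å long (bond order 0.05), C9-O5 is 1.42 Å long (0.95), C1-O7 is 1.38 Å long (0.95).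

Next I want the top of the path. The things to watch are the same three contacts, C9 between its two oxygens and O7 on C1. 47% into that stretch the energy stands at 58.2 kcal/mol; C9-O7 is 1.73 Å long (bond order 0.52), C9-O5 is 1.85 Å long (0.44), C1-O7 is 1.57 Å long (0.64).

That point is the saddle. On its position, the blind forecast that the transition state would be central holds: judged by how far the bond changes have come, the transition state is central.

Do the bonds go one after another? The forecast that C1-O7 would change before C9-O5 along the path has the numbers leaning against it: at the saddle they put C9-O5 ahead, though not by enough on every measure for a firm call.

And the form of the path as a whole: the forecast that the path would run in two stages does not hold: the path runs in one stage.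

How high is the climb? The path itself shows a barrier in electronic energy above the minimum at the reactant end of the path at B3LYP-D3(BJ)/def2-SVP in the gas phase that comes to 58.2 kcal/mol. A single point on the same geometry yields a barrier in electronic energy above the minimum at the reactant end of the path at ωB97M-V/def2-TZVP//B3LYP-D3(BJ)/def2-SVP in the gas phase that comes to 59.2 kcal/mol.

The blind forecast of 44.0 kcal/mol for the barrier in electronic energy above the minimum at the reactant end of the path at B3LYP-D3(BJ)/def2-SVP in the gas phase was 14.2 kcal/mol too low.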